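The question is how high the barrier of the step `CC[C:5]1=[CH:4][CH2:3][S:6](=O)(=O)[CH2:1][CH:7]=[C:2]1C>>CC/[C:5]([CH:4]=[CH2:3])=[C:2](\C)[CH:7]=[CH2:1].O=[S:6]=O` stands, and how far that number differs from level to level.

The ring of the reactant as drawn has seven members: C5, C4, C3, S6, C1, C7 and C2. S6 carries two oxygen atoms and sits between two methylene groups, C3 and C1. Each of these carbons has a ring carbon with one hydrogen next to it, C4 beside C3 and C7 beside C1. C4 is double-bonded to C5, which bears an ethyl group. C7 is double-bonded to C2, which bears a methyl group. A single bond joins C5 and C2.

The step drawn here, read from left to right, is a cheletropic loss of sulfur dioxide from a 2,7-dihydrothiepine 1,1-dioxide to a hexa-1,3,5-triene whose middle double bond is cis along the chain. In the triene that forms, the chain runs cis through the middle double bond, so the two other groups on that bond, one of them a methyl group, stand cis to each other; whether the bond is labelled E or Z depends only on the priority ranks of its groups.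

Setting the two sides of the drawing against each other, C3-S6 and C1-S6 break, and the sulfur leaves with both its oxygen atoms. C3-C4, C5-C2 and C7-C1 each rise to a double bond, while C4-C5 and C2-C7 each drop to a single bond.

The saddle point and the minima on both sides were optimised at B3LYP-D3(BJ)/def2-SVP in the gas phase, and each further level here is a single point on those structures. Two questions are open. How high does the saddle point stand above the reactant, and what reaction energy lies between the reactant and the triene with sulfur dioxide? And how far does each number differ from one level to the next?

Energies are given in electronic energy at B3LYP-D3(BJ)/def2-SVP in the gas phase, unless something else is named, and a barrier is counted from the reactant at its lowest located minimum. On the optimised structures the calculation finds a barrier of 23.7 kcal/mol above the reactant at its lowest located minimum, in electronic energy at B3LYP-D3(BJ)/def2-SVP in the gas phase. For the two sides of the step it has a 17.1 kcal/mol reaction energy between the separate, relaxed molecules of the two sides, in electronic energy at B3LYP-D3(BJ)/def2-SVP in the gas phase.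

The next level keeps the basis set and leaves the dispersion term out. On the same geometries it yields a barrier of 21.9 kcal/mol above the reactant at its lowest located minimum, in electronic energy at B3LYP/def2-SVP//B3LYP-D3(BJ)/def2-SVP in the gas phase. The two sides of the step stand apart by an 8.3 kcal/mol reaction energy between the separate, relaxed molecules of the two sides, in electronic energy at B3LYP/def2-SVP//B3LYP-D3(BJ)/def2-SVP in the gas phase. At B3LYP-D3(BJ)/def2-SVP, in electronic energy, the D3(BJ) dispersion term raises the barrier, counted from the reactant at its lowest located minimum, by 1.8 kcal/mol.

A change of basis set comes next. The single points on those geometries give a barrier of 24.2 kcal/mol above the reactant at its lowest located minimum, in electronic energy at B3LYP/6-31G(d)//B3LYP-D3(BJ)/def2-SVP in the gas phase. Beside it stands a 12.1 kcal/mol reaction energy between the separate, relaxed molecules of the two sides, in electronic energy at B3LYP/6-31G(d)//B3LYP-D3(BJ)/def2-SVP in the gas phase. Set against B3LYP-D3(BJ)/def2-SVP, B3LYP/6-31G(d)//B3LYP-D3(BJ)/def2-SVP moves the barrier, counted from the reactant at its lowest located minimum, by 0.5 kcal/mol, which counts as about the same, both in electronic energy in the gas phase.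

The remaining level keeps that basis set. On the same geometries it comes to a barrier of 35.9 kcal/mol above the reactant at its lowest located minimum, in electronic energy at M06-2X/6-31G(d)//B3LYP-D3(BJ)/def2-SVP in the gas phase. For the two sides it yields a 25.0 kcal/mol reaction energy between the separate, relaxed molecules of the two sides, in electronic energy at M06-2X/6-31G(d)//B3LYP-D3(BJ)/def2-SVP in the gas phase. Set against B3LYP-D3(BJ)/def2-SVP, M06-2X/6-31G(d)//B3LYP-D3(BJ)/def2-SVP raises the barrier, counted from the reactant at its lowest located minimum, by 12.2 kcal/mol, both in electronic energy in the gas phase.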